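I start with the drawing: `Cl[C:1]#[N+:6][N-:9]c1ccccc1.CCC[CH:4]=[CH2:3]>>CCC[C@@H:4]1[N:9](c2ccccc2)[N:6]=[C:1](Cl)[CH2:3]1`. Chlorine sits on C1. N6 links C1 to N9 and carries the formal plus charge. N9 carries the formal minus charge and a phenyl ring. On the other side, a propyl group sits on C4, and C3 is a methylene end.

Partner A is `Cl[C:1]#[N+:6][N-:9]c1ccccc1`, which bears C1, N6 and N9, and partner B is `[CH2:3]=[CH:4]CCC`, which bears C3 and C4. As drawn, from left to right, this step is a 1,3-dipolar cycloaddition of a nitrile imine to an alkene.

Now the bonds. Two bonds form: C1-C3 and N9-C4. The product ring holds five atoms. C3-C4 drops to a single bond. C1-N6 is drawn triple on the left and double on the right. That settles the drawn changes, so I turn to what one would expect from the structures.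

The forecaster reasoned that chlorine on C1 would make partner A more electrophilic. It reasoned that the plain alkyl chain would leave partner B unactivated, so a real barrier should remain. The forecaster thought that C1 should be the better matched end. It expected the phenyl ring on N9 to hinder the approach to the substituted carbon C4. It pictured positive character at C4 that the propyl group would stabilise. The forecaster concluded that C1-C3 should be further along than N9-C4, with C1-C3 the shorter distance and N9-C4 the longer.

I go to the saddle point and ask for the distances. The optimised structure has C1-C3 at 2.39 Å and N9-C4 at 2.66 Å at the transition state. For scale, I set beside them a C1-C3 distance of 1.51 Å at the product end of the path and an N9-C4 distance of 1.48 Å. The blind forecast of 2.20 Å for C1-C3 at the transition state came out 0.19 Å too short. The forecast of 2.50 Å for N9-C4 came out 0.16 Å too short.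

Next I ask how far each bond has come. By bond order is meant the Wiberg bond order in the IAO basis, by charge the IAO charge, at B3LYP-D3(BJ)/def2-SVP. The calculation has C1-C3 with a bond order of 0.20 at the transition state and N9-C4 with a bond order of 0.13. C1-C3 has covered 19% of the way to its product bond order. N9-C4 has covered 13% of the way to its product bond order. The blind forecast that C1-C3 would be further along than N9-C4 at the transition state has the numbers leaning in its favour: they put C1-C3 ahead, though not by enough on every measure for a firm call.

What about the bonds of the two partners? I find C1-N6 with a bond order of 2.02 at the transition state, C3-C4 with a bond order of 1.75 and N6-N9 with a bond order of 1.41. The two forming bonds have made 16% of their change in bond order on average. I can place the point now: this is an early transition state. Along the path the bonds change in one stage.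

Which partner gives electrons? Partner B has given up 0.03 e of charge at the transition state, and partner A has taken up 0.03 e of charge at the transition state. I check the orbitals next. The gap from the HOMO of partner A to the LUMO of partner B at B3LYP-D3(BJ)/def2-SVP, 6.6 eV, is larger than the gap from the HOMO of partner B to the LUMO of partner A at B3LYP-D3(BJ)/def2-SVP, 4.6 eV.

Now I need energies. The level is ωB97M-V/def2-TZVP//B3LYP-D3(BJ)/def2-SVP in the gas phase, the energies are given in electronic energy and a barrier is counted from the complex of the two partners, unless something else is named. What does the bending cost? The electronic distortion energy of partner A at B3LYP-D3(BJ)/def2-SVP in the gas phase, 6.6 kcal/mol, is larger than that of partner B, 2.3 kcal/mol. Against that stands an electronic interaction energy of -12.0 kcal/mol between the two distorted partners at the transition state at B3LYP-D3(BJ)/def2-SVP in the gas phase.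

How high is the step? The calculation gives a barrier that comes to 6.9 kcal/mol above the complex of the two partners, in electronic energy at ωB97M-V/def2-TZVP//B3LYP-D3(BJ)/def2-SVP in the gas phase. The blind forecast of 13.0 kcal/mol for the barrier in electronic energy above the complex of the two partners at ωB97M-V/def2-TZVP//B3LYP-D3(BJ)/def2-SVP in the gas phase came out 6.1 kcal/mol too high.

One question remains: where does the step end? I arrive at a -72.6 kcal/mol reaction energy between the minima at the two ends of the path, in electronic energy at ωB97M-V/def2-TZVP//B3LYP-D3(BJ)/def2-SVP in the gas phase.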